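A: In `C1CC([C:7]2=[CH:5][CH2:3][N:4]=[N:9][CH2:6]2)C1` the cyclobutyl group stands on C7, and C5, its partner in the ring double bond, bears one hydrogen. The methylene carbons C6 and C3 sit next to these two atoms. C6 is bonded to N9, C3 is bonded to N4, and N4 and N9 are joined by a double bond. The ring is six-membered.

B: And what comes out at the other end?

A: The drawn reaction is `C1CC([C:7]2=[CH:5][CH2:3][N:4]=[N:9][CH2:6]2)C1>>C1CC([C:7]([CH:5]=[CH2:3])=[CH2:6])C1.[N:9]#[N:4]`. C6-N9 and C3-N4 break, and N4 and N9 leave as dinitrogen, `N#N`, with a triple bond between them. What remains is the diene `[CH2:3]=[CH:5][C:7](=[CH2:6])C1CCC1`: C6-C7 and C5-C3 rise to double bonds, and C7-C5 drops to a single bond. The cyclobutyl group stays attached to C7.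

B: The two breaking bonds have different neighbours, then. C6 stands beside the carbon with the group, and C3 beside the carbon with the hydrogen. Do they change together or one after the other? And where on the path does the transition state lie?

A: Let us follow the path and watch those two bonds. Unless something else is named, an energy here is an electronic energy at B3LYP-D3(BJ)/def2-SVP in the gas phase, and a barrier is counted from the minimum at the reactant end of the path. Also, by bond order is meant the Wiberg bond order in the IAO basis.

B: Where do the two carbon-nitrogen bonds stand near the start of the stretch?

A: The calculation finds that at 4% of the stretch of the path in which the bonds change the electronic energy at B3LYP-D3(BJ)/def2-SVP in the gas phase is 3.3 kcal/mol above the minimum at the reactant end of the path, with C6-N9 at 1.59 Å (bond order 0.88), C3-N4 at 1.60 Å (0.88).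

B: Now the top of the climb. How high is it?

A: The path has a barrier of 10.5 kcal/mol in electronic energy above the minimum at the reactant end of the path at B3LYP-D3(BJ)/def2-SVP in the gas phase. Beside it stands a barrier of 13.6 kcal/mol in electronic energy above the minimum at the reactant end of the path at ωB97M-V/def2-TZVP//B3LYP-D3(BJ)/def2-SVP in the gas phase.

B: And its place on the path?

A: In the calculation, the transition state comes at 28% of the stretch of the path in which the bonds change, and judged by how far the bond changes have come, the transition state is early.

B: Go on past the saddle point, then. What is there to look at on the way to the products?

A: The same two carbon-nitrogen contacts, as the dinitrogen unit leaves the carbon framework. There, at 77% of the stretch of the path in which the bonds change the electronic energy at B3LYP-D3(BJ)/def2-SVP in the gas phase is 11.8 kcal/mol below the minimum at the reactant end of the path, with C6-N9 at 2.32 Å (bond order 0.11), C3-N4 at 2.34 Å (0.10).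

B: Back to my other question, on the order of the two bonds. Does either of them lead, given their different neighbours?

A: Take the midpoint of each bond's change: C6-N9 reaches half of its change at 36% of the stretch of the path in which the bonds change, and C3-N4 reaches half of its change at 35% of that stretch. At the saddle point itself, C3-N4 and C6-N9 are about equally far along at the transition state. Over the whole path, along the path C3-N4 and C6-N9 change together, and along the path the bonds change in one stage.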